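Let us start with what stands on the board, `C/C=[C:7](C)/[C:4](=[CH:1]/N)[NH2:2]>>C/C=[C:7](\C)[CH:1](N)[C-:4]=[NH2+:2]`. C4 carries the amino nitrogen N2, it is double-bonded to C1, and it holds C7, the alkene carbon that bears a methyl group. C1 carries one hydrogen and an amino group of its own. In the product C7 sits on C1, and C4 is drawn with a negative charge next to a positively charged N2. So two bonds have to change as drawn: C7-C1 forms and C4-C7 breaks. The three carbons C7, C4 and C1 make up a ring of three atoms at the transition state.

What would one expect from the drawing alone? The forecaster reasoned that a carbon-carbon pi bond would be given up and a divalent carbon made at C4. It reasoned that donation from the neighbouring nitrogen could pay back only part of that cost. The product should therefore lie high above the reactant, and the forecaster expected a high barrier made up of that energy gap plus an extra cost for the migration itself. The forecaster argued that a transition state on such a climb should be late, with C7 mostly handed over. It pictured C7 bridging the two carbons, so that the breaking and the forming bond would change together. The forecaster thought that such a bridged shift would have no intermediate, and that the path would run in one stage.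

Now we walk the path from the reactant end. Two conventions go on the board beforehand: unless something else is named, an energy here is an electronic energy at B3LYP-D3(BJ)/def2-SVP in the gas phase, and a barrier is counted from the minimum at the reactant end of the path; and bond orders are Wiberg bond orders in the IAO basis.

Where do the three carbons stand at the start of the stretch? The calculation shows that at 1% of the stretch of the path in which the bonds change the electronic energy at B3LYP-D3(BJ)/def2-SVP in the gas phase is 28.6 kcal/mol above the minimum at the reactant end of the path, with C7-C1 at 2.28 Å (bond order 0.04), C4-C7 at 1.50 Å (1.01).

Next we ask where the top of the path lies. According to the calculation, the transition state lies at 62% of the stretch of the path in which the bonds change. On its position: the blind forecast that the transition state would be late does not hold: judged by how far the bond changes have come, the transition state is central.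

How high is that top? The calculation gives a barrier of 61.7 kcal/mol in electronic energy above the minimum at the reactant end of the path at B3LYP-D3(BJ)/def2-SVP in the gas phase. Beside it stands a barrier of 61.0 kcal/mol in electronic energy above the minimum at the reactant end of the path at ωB97M-V/def2-TZVP//B3LYP-D3(BJ)/def2-SVP in the gas phase. On the height: the blind forecast of 65.0 kcal/mol for the barrier in electronic energy above the minimum at the reactant end of the path at B3LYP-D3(BJ)/def2-SVP in the gas phase came out 3.3 kcal/mol too high.

Now we look at how the two bonds share the work around the top. By the bond orders, C7-C1 is half changed at 55% of the stretch of the path in which the bonds change, and C4-C7 is half changed at 64% of that stretch. At the saddle point itself the calculation finds that at the transition state, C4-C7 is less advanced than C7-C1. On the sequence: the blind forecast that the two bonds would change together along the path has the numbers leaning against it: they put C7-C1 ahead, though not by enough on every measure for a firm call.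

Beyond the top we look at the same three carbons once again, now on the product side. The calculation shows that at 74% of the stretch of the path in which the bonds change the electronic energy at B3LYP-D3(BJ)/def2-SVP in the gas phase is 57.9 kcal/mol above the minimum at the reactant end of the path, with C7-C1 at 1.62 Å (bond order 0.78), C4-C7 at 1.89 Å (0.33).

What remains is the shape of the whole path: the blind forecast that the path would run in one stage holds: the path has a single stage.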